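I have this step, `CO[C@@H:2]1[C:7](=O)[CH:5]=[C:9]1Cc1ccccc1>>CO/[CH:2]=[C:9](\Cc1ccccc1)[CH:5]=[C:7]=O`: how high is its barrier, and what does its transition state look like?

The forecaster thought at once of the four-membered ring and of what its opening would release; it reasoned that the cleaving ring bond would still have to stretch a good deal while the new pi system was set up. Let us take that slowly and begin with the drawing, which anyone can read. The ring holds four carbons: C2, C7, C5 and C9. C2 carries the methoxy group and a hydrogen. C7 is the carbonyl carbon. C5 and C9 share the ring double bond, and C9 carries the benzyl group. On the right-hand side, C7-C2 breaks, C9-C2 rises to a double bond, C7-C5 rises to a double bond and C5-C9 drops to a single bond. C7 ends up as the central carbon of the ketene.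

The step drawn here, read from left to right, is an electrocyclic ring opening of a cyclobutenone to a vinylketene.

Now back to the forecaster's reasoning. The forecaster judged the methoxy group on C2 to be the decisive substituent. The forecaster pictured the oxygen lone pair stabilizing partial positive character at C2 while that group rotated outward. The benzyl group on C9 was thought to do hardly anything to the electronics of the breaking bond. The barrier should therefore sit somewhat below that of a cyclobutenone without these substituents. At the transition state the forecaster expected the breaking bond to be stretched well beyond a normal single bond. It expected that bond to be far from broken too, with the twist and the new pi overlap only partly developed. The bond stretch, the ring puckering and the rotation of the methoxy group should all have come roughly the same way along the path. The forecaster assumed that the two ends would lie close in energy after the donor stabilization. It concluded that the transition state should be central, neither clearly early nor late.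

Now we can turn to the calculation and take one question at a time. The path runs in one stage. The saddle point on that path has a single imaginary frequency of 558i cm-1.

Next, the height of the climb. Throughout what follows, barriers are counted from the minimum at the reactant end of the path; unless something else is named they are given in electronic energy, in the gas phase, at ωB97M-V/def2-TZVP//B3LYP-D3(BJ)/def2-SVP. On the geometries optimised at B3LYP-D3(BJ)/def2-SVP, the saddle point's and those of the minima on both sides, the barrier in electronic energy above the minimum at the reactant end of the path in the gas phase comes to 21.7 kcal/mol at B3LYP-D3(BJ)/def2-SVP, 22.4 kcal/mol at B3LYP-D3(BJ)/6-31G(d), 25.2 kcal/mol at M06-2X/6-311+G(d,p), 26.2 kcal/mol at M06-2X/6-31G(d) and 25.7 kcal/mol at ωB97M-V/def2-TZVP. The blind forecast of 26.0 kcal/mol for the barrier in electronic energy above the minimum at the reactant end of the path at ωB97M-V/def2-TZVP//B3LYP-D3(BJ)/def2-SVP in the gas phase was 0.3 kcal/mol too high, which counts as a hit.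

Then compare the two ends of the path: the calculation arrives at a reaction energy in electronic energy between the minima at the two ends of the path at ωB97M-V/def2-TZVP//B3LYP-D3(BJ)/def2-SVP in the gas phase that comes to -0.2 kcal/mol. The medium comes next: going from the gas phase to the SMD (solvation model based on density) continuum model of acetonitrile at B3LYP-D3(BJ)/def2-SVP, in electronic energy, moves the barrier, counted from the reactant at its lowest located minimum, by 0.9 kcal/mol, which counts as about the same.

Let us look at the breaking bond itself. The optimised structures have a C7-C2 distance of 1.57 Å at the reactant end of the path and a C7-C2 distance of 2.09 Å at the transition state. The forecast of 2.12 Å for C7-C2 was 0.03 Å too long, which counts as a hit.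

Your last question concerns the look of the transition state, so we need to ask how far each bond has come. For this, by bond order is meant the Wiberg bond order in the IAO basis, by charge the IAO charge, at B3LYP-D3(BJ)/def2-SVP. The saddle point carries a bond order of 0.41 for C7-C2 at the transition state, a bond order of 1.34 for C7-C5 and a bond order of 1.27 for C9-C2. Beside these stands a bond order of 1.39 for C5-C9. C7-C2 stands at 56% of its change in bond order. The blind forecast that the transition state would be central holds: this is a central transition state.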